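Start with what sits on the reacting atoms in `C=C/[CH:8]=[C:7](c1cccc(Cl)c1)\[CH:3]=[CH:2]/[CH3:4]>>C=C[CH2:8]/[C:7](c1cccc(Cl)c1)=[CH:3]\[CH:2]=[CH2:4]`. C4 is a methyl carbon on C2, and it carries H4. C2 is double-bonded to C3, and C3 is joined to C7. C7 bears the chlorophenyl ring and is double-bonded to C8, and C8 bears a vinyl group.

As drawn, from left to right, this step is a [1,5]-sigmatropic hydrogen shift.

What has to change? The H4-C8 bond forms and the H4-C4 bond breaks. C4-C2 and C3-C7 each rise to a double bond, while C2-C3 and C7-C8 each drop to a single bond.

What would you estimate from the structures alone? Take the energy of the reaction first. The forecaster expected the product to lie above the reactant. The reactant's conjugated chain should lose one link, with the vinyl group left isolated on a saturated C8. An internal alkene should also give way to a terminal one with one substituent fewer. Now the barrier. The forecaster reasoned that shifts of this kind would have an inherently high barrier. The vinyl group and the aryl group should delocalise the transition state and pull the barrier down a little, but the uphill reaction should push it back up.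

What follows is electronic energy at ωB97M-V/def2-TZVP on geometries from B3LYP-D3(BJ)/def2-SVP in the gas phase wherever nothing else is named, with each barrier counted from the reactant at its lowest located minimum.

So how high is the barrier? The calculation finds a barrier in electronic energy above the reactant at its lowest located minimum at ωB97M-V/def2-TZVP//B3LYP-D3(BJ)/def2-SVP in the gas phase that comes to 40.7 kcal/mol. The blind forecast of 33.0 kcal/mol for the barrier in electronic energy above the reactant at its lowest located minimum at ωB97M-V/def2-TZVP//B3LYP-D3(BJ)/def2-SVP in the gas phase lies 7.7 kcal/mol under the calculated value.

Now walk through the kinds of energy. With zero-point energy you have a barrier in electronic energy with zero-point energy above the reactant at its lowest located minimum at ωB97M-V/def2-TZVP//B3LYP-D3(BJ)/def2-SVP in the gas phase that comes to 37.7 kcal/mol. Next comes a barrier in enthalpy above the reactant at its lowest located minimum at ωB97M-V/def2-TZVP//B3LYP-D3(BJ)/def2-SVP in the gas phase that comes to 37.0 kcal/mol. And free energy? The saddle point stands at a barrier in free energy (harmonic, 1 atm) above the reactant at its lowest located minimum at ωB97M-V/def2-TZVP//B3LYP-D3(BJ)/def2-SVP in the gas phase that comes to 38.6 kcal/mol.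

The treatment of low modes after Grimme places each vibration's entropy between that of a harmonic oscillator and that of a free rotor, the softer the vibration the closer to the rotor, while zero-point energy and enthalpy stay harmonic. That treatment gives a barrier in free energy (low modes after Grimme, 1 atm) above the reactant at its lowest located minimum at ωB97M-V/def2-TZVP//B3LYP-D3(BJ)/def2-SVP in the gas phase that comes to 38.4 kcal/mol. Change the standard state and you meet a barrier in free energy (harmonic, 1 M) above the reactant at its lowest located minimum at ωB97M-V/def2-TZVP//B3LYP-D3(BJ)/def2-SVP in the gas phase that comes to 38.6 kcal/mol, beside a barrier in free energy (low modes after Grimme, 1 M) above the reactant at its lowest located minimum at ωB97M-V/def2-TZVP//B3LYP-D3(BJ)/def2-SVP in the gas phase that comes to 38.4 kcal/mol.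

From where do you count? Take the other starting point and you have a barrier in electronic energy above the minimum at the reactant end of the path at ωB97M-V/def2-TZVP//B3LYP-D3(BJ)/def2-SVP in the gas phase that comes to 36.9 kcal/mol.

Where does the step lead? The step ends with a 4.1 kcal/mol reaction energy in electronic energy between the separate, relaxed molecules of the two sides at ωB97M-V/def2-TZVP//B3LYP-D3(BJ)/def2-SVP in the gas phase. The blind forecast of 6.0 kcal/mol for the reaction energy in electronic energy between the separate, relaxed molecules of the two sides at ωB97M-V/def2-TZVP//B3LYP-D3(BJ)/def2-SVP in the gas phase lies 1.9 kcal/mol over the calculated value and counts as a hit. The path shows a 1.5 kcal/mol reaction energy in electronic energy between the minima at the two ends of the path at ωB97M-V/def2-TZVP//B3LYP-D3(BJ)/def2-SVP in the gas phase. You also have a 3.0 kcal/mol reaction energy in electronic energy between the minima at the two ends of the path at B3LYP-D3(BJ)/def2-SVP in the gas phase.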